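The forecaster's first thought on seeing `[H]/N=[CH:7]\[CH:5](C)[C:8](O)=[O:2]` and `[H]/N=[CH:7]\[O:2]/[C:8](O)=[CH:5]/C` was that the imine carbon C7 would walk from the alpha carbon C5 over to the carbonyl oxygen O2 of the acid group. That much can be read off the drawings. C7 carries the nitrogen double bond and is attached to C5. C5 also carries a methyl group and the acid carbon C8. C8 carries a hydroxyl group and the doubly bonded O2. In the product C7 hangs on O2. So C7-C5 breaks and C7-O2 forms. Alongside that, C8-O2 drops to a single bond and C8-C5 rises to a double bond. The reacting atoms C7, C5, C8 and O2 form a ring of four atoms at the transition state.

Now the forecaster's line of thought, kept short for my own later reading. The forecaster reasoned that a shift of this kind across four centres should be electronically unfavourable. It thought the pi system of the imine on the migrating carbon could relieve this only in part. The forecaster argued that a carbon-carbon sigma bond would be cleaved with only slight stabilisation of charge from the methyl group and the hydroxyl group. The forecaster judged that the product should be less stable than the starting acid. From all this it expected a barrier above the range of ordinary pericyclic processes. On geometry, the forecaster reasoned that both partial bonds should be stretched and roughly balanced, since it pictured the step as going up in energy through a small ring. It expected the partial bond to oxygen to be the shorter of the two, since the forecaster thought a carbon-oxygen bond would be intrinsically shorter than a carbon-carbon bond. With both bond orders expected near the middle of their change, the forecaster concluded that the saddle point would be central.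

On to what the calculation has for the same questions, geometry to begin with. The bond to be given up starts as C7-C5 at 1.54 Å at the reactant end of the path. In the optimised saddle point I find C7-C5 at 2.20 Å at the transition state. The forecast of 2.05 Å for C7-C5 was 0.15 Å too short, which counts as a hit. The other partial bond of the ring appears as C7-O2 at 1.83 Å. For this contact, the forecast of 1.95 Å for C7-O2 was 0.12 Å too long, which counts as a hit. For reference, the finished bond is C7-O2 at 1.38 Å at the product end of the path.

Next question: how high is the climb? A note on conventions so I do not mix things up later: unless something else is named, an energy here is an electronic energy at M06-2X/def2-TZVP on geometries from B3LYP-D3(BJ)/def2-SVP in the gas phase, and a barrier is counted from the minimum at the reactant end of the path. The computed path has a barrier of 74.1 kcal/mol in electronic energy above the minimum at the reactant end of the path at M06-2X/def2-TZVP//B3LYP-D3(BJ)/def2-SVP in the gas phase. The blind forecast of 58.0 kcal/mol for the barrier in electronic energy above the minimum at the reactant end of the path at M06-2X/def2-TZVP//B3LYP-D3(BJ)/def2-SVP in the gas phase was 16.1 kcal/mol too low. The same path comes with a reaction energy in electronic energy between the minima at the two ends of the path at M06-2X/def2-TZVP//B3LYP-D3(BJ)/def2-SVP in the gas phase that comes to 22.9 kcal/mol.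

Last question: how far along are the bonds at the top? Another convention note: bond orders are Wiberg bond orders in the IAO basis and charges are IAO charges, at B3LYP-D3(BJ)/def2-SVP. The two bonds to C7 show a C7-C5 bond order of 0.31 at the transition state and a C7-O2 bond order of 0.42. The two bonds at C8 have a C8-C5 bond order of 1.31 and a C8-O2 bond order of 1.28. Expressed as progress, C7-C5 has made 69% of its change in bond order, and C7-O2 has made 41% of its change in bond order. Put side by side, at the transition state, C7-C5 is further along than C7-O2. The two partial bonds are thus less evenly balanced than the forecaster expected. The analysis also assigns a synchronicity of 0.75 at the transition state, and the path runs in one stage. Averaging over the pair, the two forming and breaking bonds have made 55% of their change in bond order on average at the transition state. As to where the saddle point lies on the path, the blind forecast that the transition state would be central holds: the saddle point is central.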